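A: `N[C@@H:11]([CH:2]=O)[C@@H:4](N)[CH:10]=O` opens the first reaction and `C[NH:1][NH:12][C:8](N)(N)[CH3:9]` opens the second reaction.
B: Name the groups on C11 and C4.
A: C11 and C4 are neighbouring carbons in the middle of a four-carbon chain. Each bears one hydrogen, one amino group and one aldehyde group. The aldehyde carbon on C11 is C2, and the aldehyde carbon on C4 is C10. The molecule is a diamino dialdehyde with two stereocentres drawn.
B: Now the groups around C8 in the other molecule.
A: C8 is a saturated carbon with four substituents: the methyl group C9, two amino groups, and N12. N12 carries one hydrogen and is bonded to N1. N1 carries H1 and a methyl group of its own. The molecule is a hydrazine whose one end is a carbon bearing three nitrogens.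
B: Show where the dialdehyde ends up, bond by bond.
A: `N[C@@H:11]([CH:2]=O)[C@@H:4](N)[CH:10]=O>>N/[CH:11]=[CH:4]/N.O=[CH:2][CH:10]=O` is the whole change. C11-C2 breaks and C4-C10 breaks, and with them the two aldehyde groups leave the chain. C10-C2 forms and joins the two aldehyde carbons to each other. C4-C11 rises to a double bond. The products are `N/[CH:11]=[CH:4]/N`, an ethene with an amino group at each end, and `O=[CH:2][CH:10]=O`, which is glyoxal.
B: C2, C11, C4 and C10 make a closed loop of changing bonds.
A: Yes, the reacting atoms form a ring of four at the transition state: C2 to C11, C11 to C4, C4 to C10, C10 back to C2. All four are carbons. Every hydrogen is drawn on the same atom at the start and at the end.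
B: Now H1.
A: `C[NH:1][NH:12][C:8](N)(N)[CH3:9]>>C/[N:1]=[NH+:12]/[C-:8](N)N.[CH4:9]` shows its journey. N1-H1 breaks, C8-C9 breaks, and C9-H1 forms. The methyl group C9 leaves C8 and takes H1 along. The small product is methane, `[CH4:9]`. What remains is `C/[N:1]=[NH+:12]/[C-:8](N)N`. In it N1 and N12 are drawn with a double bond between them, N12 carries a positive formal charge, C8 carries a negative one, and C8 keeps its two amino groups.
B: Compare the amino-bearing fragments: what is shared, and what is new at the end?
A: The dialdehyde contains oxygen and the hydrazine has none. The hydrazine's nitrogen-bearing fragment is drawn with separated formal charges, while the diaminoethene and glyoxal are drawn neutral. Each reaction starts from a molecule bearing two amino groups, and each fragment that keeps them has a double bond drawn that was absent at the start. In each, two bonds break and one forms. As to the atoms involved, one or more of the bonds that form or break in the second reaction end at a hydrogen atom, in the first reaction none does; both start from one molecule and end as more than one.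
B: State the method ahead of anything on the aldehyde groups or on H1.
A: The level is ωB97M-V/def2-TZVP on geometries from B3LYP-D3(BJ)/def2-SVP in the gas phase throughout; each barrier is counted from the minimum at the reactant end of the path. Temperature 298.15 K; zero-point and thermal terms from a frequency calculation at B3LYP-D3(BJ)/def2-SVP. From electronic energy to free energy, the first reaction's barrier in kcal/mol reads 60.5 (electronic energy), 58.7 (zero-point energy added), 58.4 (enthalpy), 58.9 (free energy, harmonic, 1 atm), 58.8 (free energy, low modes after Grimme, 1 M). From electronic energy to free energy, the second reaction's barrier in kcal/mol reads 61.4 (electronic energy), 55.8 (zero-point energy added), 56.2 (enthalpy), 55.5 (free energy, harmonic, 1 atm), 55.4 (free energy, low modes after Grimme, 1 M).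
B: One molecule goes in each time, the dialdehyde here, the hydrazine there.
A: Moving the standard state from 1 atm to 1 M leaves both free-energy barriers as they are: in each reaction one species goes in and one saddle point comes out. Apart from the standard state, the last step moves the first reaction's barrier by -0.1 and the second's by -0.1 kcal/mol: the low modes' treatment after Grimme.
B: Turn to H1 against the all-carbon ring.
A: For the dialdehyde that splits and the hydrazine that gives off methane, zero-point energy shifts the second reaction's barrier by -5.6 and the first reaction's by -1.8 kcal/mol; 3.8 kcal/mol lies between the two steps, and the lower one is the second reaction's.
B: I count eight bonds to hydrogen on the dialdehyde: four on the amino groups, two on C11 and C4, two on C2 and C10. On the hydrazine I count twelve: three on each methyl group, two on each amino group, one on N12, and H1 on N1.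
A: Counted in the calculation, the first reaction has eight modes above 2,500 cm-1 in the reactant and eight at the saddle point; the second has twelve and eleven; in both the first count equals the number of bonds to hydrogen atoms. N1-H1 is the bond to hydrogen that breaks in the hydrazine, and of the two zero-point steps the modes above 2,500 cm-1 give +0.1 in the first reaction and -5.1 kcal/mol in the second, 5.2 kcal/mol apart, the lower in the second reaction; all other modes together give -1.9 in the first and -0.5 kcal/mol in the second. The zero-point step is the lower where a hydrogen is among the atoms whose bonds form or break, as in 78 of 100 pairs of this kind. The modes above 2,500 cm-1 are the stretches of the bonds to hydrogen; in the second reaction the hydrogen whose bond breaks has no such stretch at the saddle point, and that stretch's zero-point energy comes off the barrier.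
B: Now the ring of C2, C11, C4 and C10, placed among reactions of its own kind.
A: In the dialdehyde's case, the first reaction's zero-point step, -1.8 kcal/mol, lies between the first and the last tenth of the 2,894 reactions from one molecule with no hydrogen among the atoms whose bonds form or break, whose changing bonds close a ring of four: median -1.9, first and last tenth -3.3 and -0.8 kcal/mol. Where H1 goes from N1 to C9, -5.6 kcal/mol is the second reaction's zero-point step; the 268 reactions from one molecule, where a hydrogen goes from nitrogen to carbon, have a median of -3.8, with the first tenth at -5.5 and the last at -2.9 kcal/mol: it lies below the first.
B: Close with glyoxal against methane.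
A: Glyoxal leaving on one side and methane on the other, the two barriers, within 1.0 kcal/mol of each other in electronic energy, lie 3.4 kcal/mol apart in free energy (low modes after Grimme, 1 M), the first reaction's the higher.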